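What changes, bond by bond, in `COC(=O)[CH:1]=[N+:3]=[N-:7].CS(=O)(=O)[C:4]#[N:2]>>COC(=O)[C@H:1]1[N:3]=[N:7][N:2]=[C:4]1S(C)(=O)=O`, and what does the calculation say about its barrier?

Two bonds have to be made here, C1-C4 and N7-N2, and no pair of bonded atoms has to come apart. The step drawn here, read from left to right, is a 1,3-dipolar cycloaddition of a diazo compound to a nitrile.

Let us go through the two molecules in turn. The left-hand one, `COC(=O)[CH:1]=[N+:3]=[N-:7]`, is methyl diazoacetate. Its carbon C1 carries one hydrogen and the methyl ester group, and a double bond joins it to N3. A second double bond joins N3 to the end nitrogen, N7. As drawn, N3 bears a formal positive charge and N7 a formal negative charge. The other molecule, `CS(=O)(=O)[C:4]#[N:2]`, is methanesulfonyl cyanide. Its carbon C4 carries the methylsulfonyl group, attached through sulfur, and a triple bond joins it to N2, which has no other neighbour.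

Now put the two side by side and join the ends. The new bond C1-C4 forms between the two carbons, and the new bond N7-N2 forms between the two nitrogens. In the same step, C1-N3 drops to a single bond and C4-N2 drops from a triple to a double bond. N3-N7 is drawn as a double bond on both sides of the arrow.

The product, `COC(=O)[C@H:1]1[N:3]=[N:7][N:2]=[C:4]1S(C)(=O)=O`, has a new five-membered ring, made up of C1, N3, N7, N2 and C4, and it bears no formal charges. C1 now bears its hydrogen and the ester group as a stereocentre, and C4 bears the methylsulfonyl group.

Both barriers are electronic energies in the gas phase, counted from the separated molecules, on geometries from B3LYP-D3(BJ)/def2-SVP. 12.9 kcal/mol at M06-2X/def2-TZVP, 11.8 kcal/mol at ωB97M-V/def2-TZVP: this step's barrier moves by -1.1 kcal/mol between the two. Among the 47 steps of its class computed alike the median move is -1.8 kcal/mol; between -2.9 kcal/mol and -1.0 kcal/mol lie eight of ten: this step lies inside that span. A next step of this class computed alike: its barrier at M06-2X/def2-TZVP plus the class's median, give or take 1.1 kcal/mol, is what to expect at ωB97M-V/def2-TZVP: it held in eight of ten or more of these steps. On this step itself 12.9 kcal/mol with the median added gives 11.1 kcal/mol, 0.7 kcal/mol from the 11.8 kcal/mol at ωB97M-V/def2-TZVP: within that allowance; without the median added the miss is 1.1 kcal/mol; this step is one of the 47 steps counted.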